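`C[n:5]1[n:6][n:2][c:3](-c2ccccc2C=O)[n:8]1>>C[N-:5][N+:8]#[C:3]c1ccccc1C=O.[N:6]#[N:2]`

`C[n:5]1[n:6][n:2][c:3](-c2ccccc2-c2ccccc2)[n:8]1>>C[N-:5][N+:8]#[C:3]c1ccccc1-c1ccccc1.[N:6]#[N:2]`

Read from left to right, both reactions drawn here are of one class: each is a loss of dinitrogen from a 2-substituted tetrazole to a nitrile imine.

In the formyl member and the phenyl member alike, the reacting part is one tetrazole ring with the same labels. Its five ring atoms run C3, N2, N6, N5, N8 and back to C3. N5 carries a methyl group, and C3 carries a benzene ring. Two bonds of the tetrazole break in each reaction: C3-N2 and N5-N6. No bond forms between atoms that were apart in the reactant. N2 and N6 stay bonded to each other and depart as dinitrogen, one of the two products, drawn with a triple bond. The three ring atoms that remain, C3, N8 and N5, make up an open chain: C3-N8 is drawn as a triple bond, N8 bears a positive formal charge, and N5, still holding its methyl group, bears a negative one. This chain is the nitrile imine, the other product, with the benzene ring still on C3.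

The two members differ in one group on that benzene ring. It stands on the ring carbon ortho to the one bonded to C3: a formyl group in the formyl member, a second phenyl ring in the phenyl member. That group is on no atom that gains or loses a bond, and on no atom next to one: two ring carbons lie between it and C3. It is drawn unchanged in each reaction and ends up in the nitrile imine.

A barrier means, for both members, the height above the reactant at its lowest located minimum; gaps of 1.0 kcal/mol or less are left uncalled; both kinds of energy are computed on one set of geometries, optimised at B3LYP-D3(BJ)/def2-SVP, with the harmonic frequencies from there; all barriers here come from one level, B3LYP-D3(BJ)/def2-SVP, in the gas phase; 298.15 K and 1 atm, ideal gas, are the conditions of the free energies.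

In electronic energy, the formyl member has a barrier of 44.3 kcal/mol and the phenyl member one of 41.6 kcal/mol: the two lie 2.7 kcal/mol apart, and the phenyl member has the lower barrier.

For the formyl member the barrier in free energy is 39.9 kcal/mol, for the phenyl member it is 36.9 kcal/mol; the gap is 3.0 kcal/mol, and the lower barrier is the phenyl member's.

Between electronic energy and free energy the two barriers move by -4.4 kcal/mol (the formyl member) and -4.7 kcal/mol (the phenyl member); the phenyl member's barrier less the formyl member's makes a gap of -2.7 kcal/mol before the change and of -3.0 kcal/mol after, a move of 0.3 kcal/mol.

Among 46 counted pairs that 46 reactions of the class form, a barrier's move has a median size of 4.7 kcal/mol, a gap's move one of 0.2 kcal/mol, and eight of ten gaps move by no more than 0.6 kcal/mol; the order that is called in electronic energy, in 30 pairs, stands in free energy in 25, is turned round in none and is too close to call in 5; this pair is one of those counted.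

Where a further pair of the class comes in, the gap in electronic energy carries over to free energy as it is, within 0.6 kcal/mol in eight cases of ten; against a gap's 0.2 kcal/mol, a barrier's own median move is 4.7 kcal/mol: twice as much or more; these numbers are on the change of the kind of energy alone, not on how true the harmonic treatment is.

Here the gap moves by 0.3 kcal/mol, which is within the allowance of 0.6 kcal/mol; the pair's order holds: the phenyl member has the lower barrier in electronic energy and in free energy.

How often such an estimate holds was counted on some computed cases of the class; for further cases it may hold less often.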